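`C[CH:1]=[O:8].C=[C:2](C)[CH:3](C)[NH2:5]`

The ring of atoms in which the bonds change has six members at the transition state of this reaction, in the order C1, C2, C3, N5, H5, O8: `C[CH:1]=[O:8].C=[C:2](C)[CH:3](C)[NH2:5]>>[H]/[N:5]=[CH:3]/C.C=[C:2](C)[CH:1](C)[OH:8]`. In this step, as in every member of its class, a carbon-carbon bond forms, a hydrogen-oxygen bond forms, a carbon-carbon bond breaks, a hydrogen-nitrogen bond breaks, a carbon-nitrogen single bond becomes a double bond and a carbon-oxygen double bond becomes a single bond; the members are steps that start from two molecules, all from a public data set and recomputed here. Of a structure only the changing bonds, and which of them have an atom in common, decide on membership; 10 non-hydrogen atoms is the largest member's size. The first molecule is acetaldehyde, whose carbonyl carbon C1 carries a methyl group and one hydrogen and is double-bonded to O8. The second is a primary amine with its amino nitrogen N5 on C3; two hydrogens sit on N5, and H5 is one of them. C3 also carries a methyl group and one hydrogen, and it is joined to C2, an alkene carbon with a methyl group of its own and a methylene end. Between the carbons, C3-C2 breaks and C2-C1 forms. On the heteroatoms, N5-H5 breaks and H5-O8 forms. The carbon-nitrogen single bond C3-N5 rises to a double bond, and the carbonyl bond C1-O8 drops to a single bond. One product is ethanimine, with one hydrogen left on N5. The other is an allylic alcohol, in which C1 bears a methyl group, one hydrogen, the hydroxyl oxygen O8 and the alkene carbon C2. In this class two molecules meet at the saddle point; level, geometries and harmonic frequencies: B3LYP-D3(BJ)/def2-SVP; ideal gases, 298.15 K, 1 atm each; barriers count from the separated molecules. To the electronic barrier are added the changes in zero-point energy and thermal enthalpy and the entropy term, which is minus the temperature times the change in entropy. +13.5 kcal/mol: that is the correction of this step, whose barrier is 52.2 kcal/mol in electronic energy and 65.7 kcal/mol in free energy. Two molecules become one unit at the saddle point, so free motion turns into vibration: the entropy term alone comes to +13.9 kcal/mol. Counted over 92 of the class's steps, the correction has a median of +11.3 kcal/mol; the middle four fifths reach from +9.6 kcal/mol to +12.6 kcal/mol; the step told here lies over that range. To estimate a further step of this class, add 11.3 kcal/mol to its electronic barrier and expect to be within 1.7 kcal/mol, as for at least four in five counted steps. Tried on this step: 52.2 kcal/mol and 11.3 kcal/mol add up to 63.5 kcal/mol; the calculation gives 65.7 kcal/mol: 2.2 kcal/mol off, outside the margin. B3LYP-D3(BJ)/def2-SVP puts this step's electronic barrier too low: on the same geometries ωB97M-V/def2-TZVP gives 62.4 kcal/mol.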